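We begin at the reactant end of the path, with the reaction as drawn on the board: `C[C@H:6](c1cccc(C(F)(F)F)c1)[OH:7].C[N:8]=[CH2:1]>>C[C:6](c1cccc(C(F)(F)F)c1)=[O:7].C[NH:8][CH3:1]`. On the left stands the alcohol. C6 carries a methyl group, an aryl group, H6 and the oxygen O7, and O7 carries H7. The benzene ring of that aryl group bears a trifluoromethyl group in the meta position. Beside the alcohol stands the imine, where N8 carries a methyl group and is drawn double to C1, a methylene end. On the right we find a ketone and a secondary amine. C6 is now drawn double to O7 and holds no hydrogen, while C1 has become a methyl group on N8, and N8 holds the former H7. As drawn, from left to right, this step is an uncatalysed transfer of two hydrogens from an alcohol to an imine.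

We want a number for each bond as it changes, and we fix the term now. By bond order is meant the Wiberg bond order in the IAO basis, by charge the IAO charge. Four bonds on the board carry the hydrogens across. H6-C6 breaks and H6-C1 forms; O7-H7 breaks and H7-N8 forms. Both hydrogens leave the alcohol and both arrive on the imine. In the drawing, C6-O7 rises to a double bond and C1-N8 drops to a single bond.

Energies come next, and we fix how to read them. Unless the sentence names something else, read every energy as electronic energy at B3LYP-D3(BJ)/def2-SVP in the gas phase and every barrier as measured from the complex of the two partners. The path has a single stage. We watch H6 between C6 and C1, and H7 between O7 and N8. At 4% of the stretch of the path in which the bonds change, the electronic energy at B3LYP-D3(BJ)/def2-SVP in the gas phase is 16.5 kcal/mol above the complex of the two partners, with H6-C1 at 1.84 Å (bond order 0.07), H7-N8 at 1.66 Å (0.14), H6-C6 at 1.11 Å (0.85), O7-H7 at 0.99 Å (0.73).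

Where does the transition state lie? 42% of the stretch of the path in which the bonds change lies before the transition state. How high is it? The calculation gives a barrier of 30.2 kcal/mol at B3LYP-D3(BJ)/def2-SVP in the gas phase, in electronic energy, above the complex of the two partners. Beside that stands a barrier of 37.4 kcal/mol at ωB97M-V/def2-TZVP//B3LYP-D3(BJ)/def2-SVP in the gas phase, in electronic energy, above the complex of the two partners. How far have the four forming and breaking bonds come at that saddle point? At the transition state the four forming and breaking bonds stand, on average, at 46% of their change in bond order; under 40% counts as early and over 60% as late, so it is central; the per cent of the stretch measures something else, the place on the way.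

We now return to the same four bonds, with H6-C1 and H7-N8 forming and H6-C6 and O7-H7 breaking. At 73% of the stretch of the path in which the bonds change, the electronic energy at B3LYP-D3(BJ)/def2-SVP in the gas phase is 11.0 kcal/mol above the complex of the two partners, with H6-C1 at 1.13 Å (bond order 0.83), H7-N8 at 1.02 Å (0.82), H6-C6 at 1.78 Å (0.10), O7-H7 at 1.65 Å (0.09). The point at 73% of that stretch is not the path's end: its energy stands 18.2 kcal/mol above the minimum at the product end of the path. The step has a reaction energy of -7.2 kcal/mol at B3LYP-D3(BJ)/def2-SVP in the gas phase, in electronic energy, between the minima at the two ends of the path.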